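In `O=[C-:9]/[CH:1]=[CH:2]\[N+:5](=[CH2:8])[CH3:6]>>O=[C:9](/[CH:1]=[CH:2]\[N:5]=[CH2:8])[CH3:6]` the bond to be made is C6-C9 and the bond to be broken is C6-N5. The bonds that change in this step: a carbon-carbon bond forms and a carbon-nitrogen bond breaks; the members of its class, steps that start from one molecule, drawn from a public data set and recomputed here, share this pattern. The class takes in which changing bonds share an atom and leaves out all else in a structure; in size the members go up to 10 non-hydrogen atoms. The reactant is a single open-chain molecule of seven non-hydrogen atoms. N5 bears a formal positive charge and three carbon neighbours: the methyl carbon C6, the methylene end C8, joined to it by a double bond, and C2. C2 is joined by a double bond to C1, and each of these two carbons bears one hydrogen. C1 is bonded to the terminal carbon C9, which bears a formal negative charge, a doubly bonded oxygen and no hydrogen. Across the C2-C1 double bond, N5 and C9 stand cis. C6 bears three hydrogens and has N5 as its sole non-hydrogen neighbour. C9 and N5, the other ends of the two changing bonds, are linked through C1 and C2. In the product the methyl group C6 stands on C9, now a neutral ketone carbon with the oxygen, C6 and C1 as its neighbours. N5 is now a neutral imine nitrogen with two carbon neighbours, C8 and C2, and the product carries no formal charge. B3LYP-D3(BJ)/def2-SVP for energies, geometries and harmonic frequencies alike, an ideal gas at 298.15 K and 1 atm; in this class one molecule passes through the saddle point, and barriers count from the minimum at the reactant end of the path. A free energy of activation holds more than the electronic barrier: the changes in zero-point energy and thermal enthalpy, and the entropy change times minus the temperature. This step's barrier goes from 36.8 kcal/mol in electronic energy to 35.4 kcal/mol in free energy: by -1.4 kcal/mol. 135 of this class's steps give a median correction of -1.6 kcal/mol; their middle four fifths span -3.1 kcal/mol to -0.2 kcal/mol; the step told here lies inside that range. Taking 1.6 kcal/mol off the electronic barrier of each of these steps gave the one in free energy to within 1.5 kcal/mol in at least four cases in five: the margin to keep. The rule's answer for this step is 35.2 kcal/mol, the calculated barrier 35.4 kcal/mol; they part by 0.2 kcal/mol: inside the margin.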